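One bond has to be made in `FC(F)(F)c1cccc([C:8]#[N+:6][CH-:4][C:1](C(F)(F)F)=[O:2])c1>>FC(F)(F)c1cccc(-[c:8]2[o:2][c:1](C(F)(F)F)[cH:4][n:6]2)c1`: C8-O2. The step drawn here, read from left to right, is a ring closure of a C-acyl nitrile ylide to an oxazole. This ring closure breaks no bond outright. The reactant is an open chain of five labelled atoms, running C8, N6, C4, C1, O2. C8 bears a phenyl ring with a trifluoromethyl group in the meta position, and a triple bond joins C8 to N6, which carries the formal positive charge. C4 carries the formal negative charge and one hydrogen, and it links N6 to C1. C1 is a carbonyl carbon: it holds a second trifluoromethyl group and a double bond to O2. The two ends of the chain, C8 and O2, are the atoms that join. In the same step, C8-N6 drops from a triple to a double bond, C1-O2 drops to a single bond, and C4-C1 rises to a double bond. The product `FC(F)(F)c1cccc(-[c:8]2[n:6][cH:4][c:1](C(F)(F)F)[o:2]2)c1` is a neutral oxazole, and its new five-membered ring is closed by C8-O2. In that ring, C8 bears the phenyl ring and stands between O2 and N6, C1 bears its trifluoromethyl group and is bonded to O2, and C4 bears its hydrogen and is bonded to N6. Geometries from B3LYP-D3(BJ)/def2-SVP; on them electronic energies in the gas phase, barriers from the reactant at its lowest located minimum. The barrier of this step: 1.3 kcal/mol at B3LYP-D3(BJ)/def2-SVP; 1.6 kcal/mol at B3LYP-D3(BJ)/def2-TZVP; the move, +0.3 kcal/mol. Computed alike, 53 steps of its class show a median move of +0.3 kcal/mol; eight of ten are found in the span from -0.2 kcal/mol to +0.7 kcal/mol: this step lies inside that span. At +0.3 kcal/mol the class's median move adds little, so the allowance matters most; take what B3LYP-D3(BJ)/def2-SVP gives for the barrier of a next step computed alike, add the class's median, and the result estimates the B3LYP-D3(BJ)/def2-TZVP barrier within an allowance of 0.5 kcal/mol: of the steps counted, eight of ten or more bear that out. With no median added, this step's two barriers, 1.3 kcal/mol and 1.6 kcal/mol, are 0.3 kcal/mol apart; the sum with the median is 1.6 kcal/mol, 0.0 kcal/mol the distance left: within the allowance. The 53 steps counted do not include this step.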